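`C[C:8]1=[C:1](C2CCCC2)[CH2:7][CH:6]=[CH:3][CH2:4]1`

A methyl group sits on C8 and a cyclopentyl group sits on C1, and we see that these two carbons share a ring double bond. Let us write the whole step on the board: `C[C:8]1=[C:1](C2CCCC2)[CH2:7][CH:6]=[CH:3][CH2:4]1>>C[c:8]1[c:1](C2CCCC2)[cH:7][cH:6][cH:3][cH:4]1.[H][H]`. The reactant holds a six-membered ring with two double bonds. C7 stands next to C1 and bears H7, while C4 stands next to C8 and bears H4, so neither alkyl group sits on a carbon that gives up a hydrogen. C6 and C3 carry the other ring double bond. We have H7-C7 and C4-H4 breaking, and H7-H4 forms, so the two hydrogens leave the ring as one molecule.

As drawn, from left to right, this step is a loss of dihydrogen from a cyclohexa-1,4-diene to an arene.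

What would we say from the structures alone? The forecaster reasoned that the methyl and cyclopentyl groups would have small effects on the barrier. It concluded that the barrier should lie close to that of the unsubstituted ring. The forecaster thought that H7-C7 would change before H7-H4, and it pictured H7-H4 becoming real only once the two hydrogens were pushed toward each other. The forecaster judged that the transition state would need both hydrogens on their way out, and it concluded that the transition state would be central. The forecaster assumed a single motion for the two hydrogens, and it concluded that the path would run in one stage.

Now we take the path itself, and we fix our conventions first. Energies are given in electronic energy at B3LYP-D3(BJ)/def2-SVP in the gas phase, unless something else is named, and a barrier is counted from the minimum at the reactant end of the path. For the bonds, bond orders are Wiberg bond orders in the IAO basis and charges are IAO charges.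

The atoms to watch are H7 and H4, with C7 and C4 beside them. 26% into the stretch of the path in which the bonds change, the electronic energy at B3LYP-D3(BJ)/def2-SVP in the gas phase stands at 42.1 kcal/mol above the minimum at the reactant end of the path; H7-H4 is 1.18 Å long (bond order 0.26), H7-C7 is 1.40 Å long (0.62), C4-H4 is 1.40 Å long (0.62).

Where does the transition state lie? The transition state comes at 35% of the stretch of the path in which the bonds change. The blind forecast that the transition state would be central holds: judged by how far the bond changes have come at the transition state, 48% on average (under 40% early, over 60% late), the transition state is central; the per cent of the stretch says where it lies on the way, which is another measure.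

How high is the transition state? The calculation gives a barrier in electronic energy above the minimum at the reactant end of the path at ωB97M-V/def2-TZVP//B3LYP-D3(BJ)/def2-SVP in the gas phase that comes to 48.8 kcal/mol. On the path itself we read a barrier in electronic energy above the minimum at the reactant end of the path at B3LYP-D3(BJ)/def2-SVP in the gas phase that comes to 45.0 kcal/mol. The blind forecast of 43.0 kcal/mol for the barrier in electronic energy above the minimum at the reactant end of the path at B3LYP-D3(BJ)/def2-SVP in the gas phase was 2.0 kcal/mol too low, which counts as a hit.

Do the two breaking bonds, C4-H4 and H7-C7, go one after the other? Along the path C4-H4 and H7-C7 change together. Turning to H7-C7 and H7-H4, the blind forecast that H7-C7 would change before H7-H4 along the path has the numbers leaning its way: the bond orders put H7-C7 ahead, though the lead is not wide enough on every measure for a firm call. Now the profile as a whole: the forecast that the path would run in one stage holds: the path has a single stage.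

We come back to H7-H4, with C4-H4 and H7-C7 beside it. 50% into the stretch of the path in which the bonds change, the electronic energy at B3LYP-D3(BJ)/def2-SVP in the gas phase stands at 41.7 kcal/mol above the minimum at the reactant end of the path; H7-H4 is 0.89 Å long (bond order 0.66), H7-C7 is 1.67 Å long (0.25), C4-H4 is 1.67 Å long (0.25). The point at 50% of that stretch is not the path's end: its energy stands 45.1 kcal/mol above the minimum at the product end of the path. The calculation finds a -3.4 kcal/mol reaction energy in electronic energy between the minima at the two ends of the path at B3LYP-D3(BJ)/def2-SVP in the gas phase.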